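`c1ccc(-[c:5]2o[cH:9][cH:8][cH:2]2)cc1.FC(F)[CH:3]=[O:7]`

Six reacting atoms form the ring at the saddle point, C5, C2, C8, C9, O7 and C3, and the careful reader asks at once where they come from: `c1ccc(-[c:5]2o[cH:9][cH:8][cH:2]2)cc1.FC(F)[CH:3]=[O:7]>>FC(F)[C@@H:3]1[C@:5]2(c3ccccc3)O[C@@H:9]([CH:8]=[CH:2]2)[O:7]1`. What has to be known about the starting structures? In the five-membered ring, C5 carries the phenyl group and the ring oxygen joins C5 to C9. In the second molecule, C3 carries the difluoromethyl group and is doubly bonded to O7.

What must change on the way to the product? Two bonds form, C5-C3 and C9-O7. C3-O7 drops to a single bond, C5-C2 and C8-C9 drop to single bonds, and C2-C8 rises to a double bond. The step drawn here, read from left to right, is a hetero-Diels-Alder reaction of a diene with a heterodienophile. The saddle point has the exo shape.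

Which structures stand behind the energies? The saddle point and the minima on both sides were optimised at B3LYP-D3(BJ)/def2-SVP, and each other level is a single point on those geometries. That leaves three questions open. How high is the barrier at the level of the optimisation? What do the single points give? What separates their barriers from the first one?

Unless the sentence names something else, read every energy as electronic energy at B3LYP-D3(BJ)/def2-SVP in the gas phase and every barrier as measured from the separated molecules. For the optimised structures, the calculation arrives at a 19.3 kcal/mol barrier at B3LYP-D3(BJ)/def2-SVP in the gas phase, in electronic energy, above the separated molecules. The first single point yields a 15.4 kcal/mol barrier at PBE0-D3(BJ)/def2-SVP//B3LYP-D3(BJ)/def2-SVP in the gas phase, in electronic energy, above the separated molecules. The second single point yields a 20.1 kcal/mol barrier at ωB97M-V/def2-TZVP//B3LYP-D3(BJ)/def2-SVP in the gas phase, in electronic energy, above the separated molecules.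

A sceptic also wants the other end of the path: what separates the product from the two reactants? The optimised minima give a reaction energy of 2.8 kcal/mol at B3LYP-D3(BJ)/def2-SVP in the gas phase, in electronic energy, between the separate, relaxed molecules of the two sides. From the first single point comes a reaction energy of -5.0 kcal/mol at PBE0-D3(BJ)/def2-SVP//B3LYP-D3(BJ)/def2-SVP in the gas phase, in electronic energy, between the separate, relaxed molecules of the two sides. From the second comes a reaction energy of -2.2 kcal/mol at ωB97M-V/def2-TZVP//B3LYP-D3(BJ)/def2-SVP in the gas phase, in electronic energy, between the separate, relaxed molecules of the two sides.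

Now back to the saddle point, and to the gap between each single-point barrier and the barrier of the optimisation. For the first single point, with B3LYP-D3(BJ)/def2-SVP as the reference, PBE0-D3(BJ)/def2-SVP//B3LYP-D3(BJ)/def2-SVP gives a barrier, counted from the separated molecules, that is 3.9 kcal/mol lower, in electronic energy in the gas phase. For the second, with B3LYP-D3(BJ)/def2-SVP as the reference, ωB97M-V/def2-TZVP//B3LYP-D3(BJ)/def2-SVP moves the barrier, counted from the separated molecules, by no more than 0.8 kcal/mol, in electronic energy in the gas phase: the two values count as about the same.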